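In `c1cc([C:1](/[CH:6]=[CH:8]\[CH:10]=[CH2:5])=[CH:11]/[CH:7]=[CH2:3])co1>>c1cc([C:1]2=[CH:6]/[CH:8]=[CH:10]\[CH2:5][CH2:3]/[CH:7]=[CH:11]\2)co1`, the two atoms that must bond, C5 and C3, are the methylene ends of one unbranched carbon chain, and their neighbours C10 and C7 carry hydrogen alone. The one substituent, a furan ring, stands on C1, inside the chain. Reading the two sides against each other, C5-C3 forms. C7-C3 drops to a single bond and C5-C10 drops to a single bond, while C11-C7 rises to a double bond and C10-C8 rises to a double bond. At C1, the carbon that bears the furan ring, C6-C1 rises to a double bond and C1-C11 drops to a single bond; C8-C6 drops to a single bond as well. The drawn product is a ring of eight carbons with the furan ring attached.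

As drawn, from left to right, this step is an 8 pi electrocyclic ring closure of an octatetraene. The barrier is counted from the lowest conformer of the tetraene; the reactant end of the computed path is a coiled form of the chain that lies above that conformer, so a height counted from that end is smaller and is not the barrier of the reaction.

That leaves several questions about one saddle point. How high is it? From which starting point does the height run? How far does the figure move from one level to the next on unchanged geometries? Does a continuum solvent move it?

What follows is electronic energy at ωB97M-V/def2-TZVP on geometries from B3LYP-D3(BJ)/def2-SVP in the gas phase, with each barrier counted from the reactant at its lowest located minimum, wherever nothing else is named. In the calculation, the ring closure faces an 18.5 kcal/mol barrier in electronic energy above the reactant at its lowest located minimum at ωB97M-V/def2-TZVP//B3LYP-D3(BJ)/def2-SVP in the gas phase. The same saddle point carries a second computed number, with a different zero: a 7.6 kcal/mol barrier in electronic energy above the minimum at the reactant end of the path at ωB97M-V/def2-TZVP//B3LYP-D3(BJ)/def2-SVP in the gas phase.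

Next comes the level of theory, with the geometries held fixed and the zero returned to the one named at the start. Side by side, on the geometries optimised at B3LYP-D3(BJ)/def2-SVP, the saddle point's and those of the minima on both sides, the barrier in electronic energy above the reactant at its lowest located minimum in the gas phase comes to 13.2 kcal/mol at B3LYP-D3(BJ)/def2-SVP, 15.7 kcal/mol at M06-2X/6-31G(d), 17.2 kcal/mol at ωB97X-D/6-311+G(d,p), 16.0 kcal/mol at ωB97X-D/def2-SVP and 18.5 kcal/mol at ωB97M-V/def2-TZVP. The shift of each against the level of the geometries is a number in its own right. Taking the levels in turn, with B3LYP-D3(BJ)/def2-SVP as the reference, M06-2X/6-31G(d)//B3LYP-D3(BJ)/def2-SVP gives a barrier, counted from the reactant at its lowest located minimum, that is 2.5 kcal/mol higher, in electronic energy in the gas phase. The next two share one functional and differ in basis set: with B3LYP-D3(BJ)/def2-SVP as the reference, ωB97X-D/def2-SVP//B3LYP-D3(BJ)/def2-SVP gives a barrier, counted from the reactant at its lowest located minimum, that is 2.8 kcal/mol higher, in electronic energy in the gas phase, and with B3LYP-D3(BJ)/def2-SVP as the reference, ωB97X-D/6-311+G(d,p)//B3LYP-D3(BJ)/def2-SVP gives a barrier, counted from the reactant at its lowest located minimum, that is 4.0 kcal/mol higher, in electronic energy in the gas phase.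

The solvent comparisons come last. First, at B3LYP-D3(BJ)/def2-SVP, in electronic energy, a conductor-like polarizable continuum model of toluene in place of the gas phase moves the barrier, counted from the reactant at its lowest located minimum, by 0.3 kcal/mol: the two values count as about the same, and at B3LYP-D3(BJ)/def2-SVP, in electronic energy, the SMD (solvation model based on density) continuum model of toluene in place of the gas phase moves the barrier, counted from the reactant at its lowest located minimum, by 0.4 kcal/mol: the two values count as about the same. For acetonitrile, at B3LYP-D3(BJ)/def2-SVP, in electronic energy, a conductor-like polarizable continuum model of acetonitrile in place of the gas phase moves the barrier, counted from the reactant at its lowest located minimum, by 0.4 kcal/mol: the two values count as about the same, and at B3LYP-D3(BJ)/def2-SVP, in electronic energy, the SMD (solvation model based on density) continuum model of acetonitrile in place of the gas phase moves the barrier, counted from the reactant at its lowest located minimum, by 0.2 kcal/mol: the two values count as about the same.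

What remains is where the step leads, the eight-membered ring bearing the furan ring. The closure shows a -24.1 kcal/mol reaction energy in electronic energy between the minima at the two ends of the path at B3LYP-D3(BJ)/def2-SVP in the gas phase. The step carries a -26.0 kcal/mol reaction energy in electronic energy between the minima at the two ends of the path at ωB97M-V/def2-TZVP//B3LYP-D3(BJ)/def2-SVP in the gas phase.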